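Start with the two molecules as drawn. In `[CH2:3]=[CH:8][C:6](=[CH2:2])Br` a bromine sits on C6, an inner carbon of the four-carbon chain, and the two chain ends, C2 and C3, are plain methylene ends. In `O=C1C=CC(=O)[C:5](Br)=[CH:7]1` the double bond C5-C7 stands in a six-membered ring that holds two carbonyl groups. C5 carries the other bromine, C7 carries a hydrogen, and each of them is bonded to a carbonyl carbon.

The step as drawn is `Br[C:6]([CH:8]=[CH2:3])=[CH2:2].O=C1C=CC(=O)[CH:7]=[C:5]1Br>>O=C1C=CC(=O)[C@H:7]2[CH2:2][C:6](Br)=[CH:8][CH2:3][C@@:5]12Br`.

The step drawn here, read from left to right, is a Diels-Alder reaction.

Comparing the two sides, C3-C5 forms and C2-C7 forms. C5-C7 drops to a single bond, C6-C2 drops to a single bond, C3-C8 drops to a single bond, and C8-C6 rises to a double bond. Both bromines stay where they were, on C5 and C6. The transition state found is endo, and the reacting atoms form a ring of six there.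

From these structures one would expect the ring partner to be an eager taker of electrons, since the two carbonyl groups should pull on its double bond and the bromine on C5 should add to that pull. The forecaster thought the bromine on C6 would be a mild drag on the chain partner. The forecaster reasoned that the bromine-bearing C5 would push the barrier somewhat above that of the same ring without that bromine. For the overall energy, the forecaster reasoned that turning two pi bonds into two sigma bonds should release energy. It thought that the bromine-bearing carbon and the conjugation lost on one side of the ring would temper that release.

How high is the climb? One saddle point can carry several numbers, all correct. Unless something else is named, barriers are counted from the separated molecules and given in electronic energy, in the gas phase, at ωB97M-V/def2-TZVP//B3LYP-D3(BJ)/def2-SVP.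

The calculation gives a 14.1 kcal/mol barrier at ωB97M-V/def2-TZVP//B3LYP-D3(BJ)/def2-SVP in the gas phase, in electronic energy, above the separated molecules. The blind forecast of 17.0 kcal/mol for the barrier in electronic energy above the separated molecules at ωB97M-V/def2-TZVP//B3LYP-D3(BJ)/def2-SVP in the gas phase lies 2.9 kcal/mol over the calculated value.

Now hold the structures still and change only the method. Keeping the structures of the saddle point and of the minima on both sides as B3LYP-D3(BJ)/def2-SVP gave them, the barrier in electronic energy above the separated molecules in the gas phase is 7.2 kcal/mol at B3LYP-D3(BJ)/def2-SVP, 21.1 kcal/mol at B3LYP/6-31G(d), 6.9 kcal/mol at B3LYP-D3(BJ)/6-31G(d), 5.0 kcal/mol at PBE0-D3(BJ)/def2-SVP and 14.1 kcal/mol at ωB97M-V/def2-TZVP. In the first comparison, from B3LYP-D3(BJ)/def2-SVP to B3LYP/6-31G(d)//B3LYP-D3(BJ)/def2-SVP the barrier, counted from the separated molecules, rises by 13.9 kcal/mol; both barriers are in electronic energy in the gas phase. In the second, from B3LYP-D3(BJ)/def2-SVP to B3LYP-D3(BJ)/6-31G(d)//B3LYP-D3(BJ)/def2-SVP the barrier, counted from the separated molecules, moves by 0.3 kcal/mol: the two values count as about the same; both barriers are in electronic energy in the gas phase. In the third, from B3LYP-D3(BJ)/def2-SVP to PBE0-D3(BJ)/def2-SVP//B3LYP-D3(BJ)/def2-SVP the barrier, counted from the separated molecules, falls by 2.2 kcal/mol; both barriers are in electronic energy in the gas phase.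

Where does the step lead? The step has a -43.0 kcal/mol reaction energy at ωB97M-V/def2-TZVP//B3LYP-D3(BJ)/def2-SVP in the gas phase, in electronic energy, between the minima at the two ends of the path. The same path shows a -39.0 kcal/mol reaction energy at B3LYP-D3(BJ)/def2-SVP in the gas phase, in electronic energy, between the minima at the two ends of the path. Next comes a -47.2 kcal/mol reaction energy at ωB97M-V/def2-TZVP//B3LYP-D3(BJ)/def2-SVP in the gas phase, in electronic energy, between the separate, relaxed molecules of the two sides. The blind forecast of -33.0 kcal/mol for the reaction energy in electronic energy between the separate, relaxed molecules of the two sides at ωB97M-V/def2-TZVP//B3LYP-D3(BJ)/def2-SVP in the gas phase lies 14.2 kcal/mol over the calculated value.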